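Start with the bonds that have to be made and broken, and read them off the labelled reaction: `COC(=O)c1ccc([S@:2]([CH2:3][CH:1]=[CH2:8])=[O:6])cc1>>COC(=O)c1ccc([S:2][O:6][CH2:8][CH:1]=[CH2:3])cc1`. The step drawn here, read from left to right, is a [2,3]-sigmatropic rearrangement of an allylic sulfoxide or selenoxide (the Mislow-Evans type). So which bonds are they? C8-O6 forms and C3-S2 breaks. Those are the two bonds that appear or vanish, and three further bonds change their order as drawn.

What do you have on the left? You have a sulfoxide. S2 is drawn as a stereocentre and carries three groups: O6 through a double bond, an allyl chain through C3, and a benzene ring. That six-membered ring bears a methyl ester group para to the sulfur, and neither the ring nor the ester takes part in any of the bond changes.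

Now walk along the allyl chain. C3 is a methylene carbon bonded to S2, C1 is the inner carbon with one hydrogen, and C8 is the terminal methylene, doubly bonded to C1. Where does the oxygen stand in all this? O6 and C8 are the two ends of the chain O6, S2, C3, C1, C8. At the saddle point, the reacting atoms form a ring of five atoms.

Which bonds change their order? C1-C3 rises to a double bond, while C8-C1 and S2-O6 each drop to a single bond.

What is new on the right? You now have a sulfenate ester. S2 bears two groups, O6 and the aryl ring, and carries no stereo mark. O6 bears the allyl chain through C8, and C3 is the terminal methylene.

Both barriers count from the reactant at its lowest located minimum, at B3LYP-D3(BJ)/def2-SVP in the gas phase, with geometries and harmonic frequencies of that level; in this class one molecule passes through the saddle point. Vibrations keep half a quantum each even at absolute zero: the zero-point energy; its change on the way to the saddle point goes into the barrier. This reaction's barrier: 10.9 kcal/mol in electronic energy, 10.4 kcal/mol with zero-point energy; the correction is -0.5 kcal/mol. Four in five of 114 counted reactions of the class show a correction from -1.0 kcal/mol to -0.5 kcal/mol, median -0.7 kcal/mol. Taking 0.7 kcal/mol off the electronic barrier of each of these reactions gave the one with zero-point energy to within 0.3 kcal/mol in at least four cases in five: the margin to keep. What the median correction gives here, 10.2 kcal/mol, misses the computed 10.4 kcal/mol by 0.2 kcal/mol: inside the margin. This step's electronic barrier is better taken from ωB97M-V/def2-TZVP, which on the same geometries gives 23.9 kcal/mol.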